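Question: for the step `C[N:2](O)[CH:7](C)[CH:1](N)[OH:8]>>C[N:2](O)[CH:1](N)[CH:7](C)[OH:8]`, what barrier do two calculations on the same geometries give, where does the difference between them stand among the steps of its class, and what allowance does it give for a next step?

The steps classed with this one are steps that start from one molecule, taken from two public data sets and computed anew; they share one pattern of bonds with it: a carbon-nitrogen bond forms, a carbon-oxygen bond forms, a carbon-nitrogen bond breaks and a carbon-oxygen bond breaks. Membership goes by the changing bonds and by which of them share an atom, not by what else the molecule bears; the largest member has 10 non-hydrogen atoms.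

In `C[CH:7]([CH:1](N)[OH:8])[N:2](C)O` the reacting groups sit on two neighbouring carbons. C1 bears the amino group, the hydroxyl oxygen O8 and one hydrogen. C7, bonded to C1, bears a methyl group, one hydrogen and N2. Beyond its bond to C7, N2 carries a methyl group and a hydroxyl group of its own. No atom carries a formal charge in this structure or in the product, and the two structures are isomers. Four bonds change in this one step: C1-O8 breaks, C7-N2 breaks, C1-N2 forms and C7-O8 forms. At the saddle point the reacting atoms form a ring of four atoms, linked in the order C1, N2, C7, O8. What is new in `C[CH:7]([OH:8])[CH:1](N)[N:2](C)O` is the pair of bonds C1-N2 and C7-O8: C1 now bears two nitrogens, the amino nitrogen and N2, and C7 now bears a hydroxyl group beside its methyl group.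

Geometries from B3LYP-D3(BJ)/def2-SVP; on them electronic energies in the gas phase, barriers from the minimum at the reactant end of the path. -3.2 kcal/mol: by so much this step's barrier moves from M06-2X/def2-TZVP, 94.4 kcal/mol, to ωB97M-V/def2-TZVP, 91.2 kcal/mol. The class's own record, 107 steps computed alike: a median move of -2.1 kcal/mol, eight of ten from -3.6 kcal/mol to -0.8 kcal/mol: this step lies inside that span. To estimate the barrier at ωB97M-V/def2-TZVP of a next step computed alike, take its barrier at M06-2X/def2-TZVP, add the median of the class and keep 1.5 kcal/mol as allowance; eight of ten or more of the counted steps lay inside. This step's own barriers, 94.4 kcal/mol at M06-2X/def2-TZVP and 91.2 kcal/mol at ωB97M-V/def2-TZVP, differ by 3.2 kcal/mol; adding the median gives 92.3 kcal/mol and leaves 1.1 kcal/mol: within the allowance. This step is one of the 107 steps counted.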